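`CC(=O)c1cccc([C:7]#[N+:9][S-:8])c1.CO[CH:6]=[CH2:3]`

What is the barrier of this step, and what exactly does that number stand for? C7 carries an aryl ring with an acetyl group in the meta position, and it is bonded to N9, which bears the formal positive charge. S8, next to N9, bears the formal negative charge. In the other molecule C6 bears a methoxy group, and C3 is the bare methylene end. The step as drawn is `CC(=O)c1cccc([C:7]#[N+:9][S-:8])c1.CO[CH:6]=[CH2:3]>>CO[C@H:6]1[C:7](c2cccc(C(C)=O)c2)=[N:9][S:8][CH2:3]1`. Two bonds form, C7-C6 and S8-C3, while C6-C3 drops to a single bond. C7-N9 is drawn triple on the left and double on the right. The product holds a five-membered ring. The step drawn here, read from left to right, is a 1,3-dipolar cycloaddition of a nitrile sulfide to an alkene.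

From the structures one would expect a fast step, since a dipole of this sort should be rich in energy and should have a small frontier-orbital gap to most alkenes. The forecaster reasoned that the methoxy group should raise the filled orbital of the alkene and that the acetyl-bearing ring should lower the empty orbital of the dipole. Against this, the forecaster judged that sulfur meeting C3 would be a poor electronic match. It judged that placing C6 beside the aryl-bearing C7 would cost some energy. For the reaction energy, the forecaster reasoned that two strong sigma bonds should replace two pi bonds, and that the energy-rich dipole should be greatly stabilized in the ring. It expected the step to run downhill.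

Now the barrier itself. Barriers are counted from the separated molecules; unless something else is named they are given in electronic energy, in the gas phase, at ωB97M-V/def2-TZVP//B3LYP-D3(BJ)/def2-SVP. The calculation gives a barrier of 12.3 kcal/mol in electronic energy above the separated molecules at ωB97M-V/def2-TZVP//B3LYP-D3(BJ)/def2-SVP in the gas phase. The blind forecast of 13.0 kcal/mol for the barrier in electronic energy above the separated molecules at ωB97M-V/def2-TZVP//B3LYP-D3(BJ)/def2-SVP in the gas phase was 0.7 kcal/mol too high, which counts as a hit.

The kind of energy is the first choice behind that number. Zero-point energy comes in with a barrier of 13.0 kcal/mol in electronic energy with zero-point energy above the separated molecules at ωB97M-V/def2-TZVP//B3LYP-D3(BJ)/def2-SVP in the gas phase. The enthalpy of activation is the enthalpy of the saddle point less that of the starting molecules, which means electronic energy plus zero-point energy plus thermal motion and the pressure-volume term. For this quantity the step has a barrier of 12.6 kcal/mol in enthalpy above the separated molecules at ωB97M-V/def2-TZVP//B3LYP-D3(BJ)/def2-SVP in the gas phase. Free energy opens a new range, with a barrier of 25.7 kcal/mol in free energy (harmonic, 1 atm) above the separated molecules at ωB97M-V/def2-TZVP//B3LYP-D3(BJ)/def2-SVP in the gas phase. The treatment of the low modes comes next, with a barrier of 26.4 kcal/mol in free energy (low modes after Grimme, 1 atm) above the separated molecules at ωB97M-V/def2-TZVP//B3LYP-D3(BJ)/def2-SVP in the gas phase. The last choice is the standard state, which brings a barrier of 23.8 kcal/mol in free energy (harmonic, 1 M) above the separated molecules at ωB97M-V/def2-TZVP//B3LYP-D3(BJ)/def2-SVP in the gas phase. The same choice on the other treatment of the low modes brings a barrier of 24.5 kcal/mol in free energy (low modes after Grimme, 1 M) above the separated molecules at ωB97M-V/def2-TZVP//B3LYP-D3(BJ)/def2-SVP in the gas phase.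

Turning to the level of theory, the barrier in electronic energy above the separated molecules in the gas phase, always with the saddle point and the minima on both sides as optimised at B3LYP-D3(BJ)/def2-SVP, comes to 7.1 kcal/mol at B3LYP-D3(BJ)/def2-SVP, 10.5 kcal/mol at B3LYP-D3(BJ)/def2-TZVP, 9.2 kcal/mol at PBE0-D3(BJ)/def2-TZVP, 14.4 kcal/mol at ωB97X-D/def2-TZVP and 12.3 kcal/mol at ωB97M-V/def2-TZVP. Three shifts belong beside this. Set against B3LYP-D3(BJ)/def2-SVP, B3LYP-D3(BJ)/def2-TZVP//B3LYP-D3(BJ)/def2-SVP raises the barrier, counted from the separated molecules, by 3.5 kcal/mol, both in electronic energy in the gas phase. In the same comparison, set against B3LYP-D3(BJ)/def2-SVP, PBE0-D3(BJ)/def2-TZVP//B3LYP-D3(BJ)/def2-SVP raises the barrier, counted from the separated molecules, by 2.1 kcal/mol, both in electronic energy in the gas phase. Last of the three, set against B3LYP-D3(BJ)/def2-SVP, ωB97X-D/def2-TZVP//B3LYP-D3(BJ)/def2-SVP raises the barrier, counted from the separated molecules, by 7.3 kcal/mol, both in electronic energy in the gas phase.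

Continuum solvent comes at the end of the list. Going from the gas phase to a conductor-like polarizable continuum model of acetonitrile at B3LYP-D3(BJ)/def2-SVP, in electronic energy, raises the barrier, counted from the separated molecules, by 3.5 kcal/mol, and going from the gas phase to the SMD (solvation model based on density) continuum model of acetonitrile at B3LYP-D3(BJ)/def2-SVP, in electronic energy, raises the barrier, counted from the separated molecules, by 3.8 kcal/mol. For the other solvent, going from the gas phase to a conductor-like polarizable continuum model of toluene at B3LYP-D3(BJ)/def2-SVP, in electronic energy, raises the barrier, counted from the separated molecules, by 1.8 kcal/mol, and going from the gas phase to the SMD (solvation model based on density) continuum model of toluene at B3LYP-D3(BJ)/def2-SVP, in electronic energy, raises the barrier, counted from the separated molecules, by 2.5 kcal/mol.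

The step leads on to the ring. The path ends with a reaction energy of -40.7 kcal/mol in electronic energy between the minima at the two ends of the path at ωB97M-V/def2-TZVP//B3LYP-D3(BJ)/def2-SVP in the gas phase. The geometry's own method has a reaction energy of -30.7 kcal/mol in electronic energy between the minima at the two ends of the path at B3LYP-D3(BJ)/def2-SVP in the gas phase. The step also has a reaction energy of -48.6 kcal/mol in electronic energy between the separate, relaxed molecules of the two sides at ωB97M-V/def2-TZVP//B3LYP-D3(BJ)/def2-SVP in the gas phase. The blind forecast of -44.0 kcal/mol for the reaction energy in electronic energy between the separate, relaxed molecules of the two sides at ωB97M-V/def2-TZVP//B3LYP-D3(BJ)/def2-SVP in the gas phase was 4.6 kcal/mol too high.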